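On the board we have `C[C:8](=[C:5](C)C)/[C:4](N)=[N:1]/N>>C[C:8]1=[C:4](N)[N:1](N)[C:5]1(C)C`. Let us read the left side slowly. C4 carries an amino group and stands in a double bond to N1, and N1 carries a second amino group. Next to C4 stands C8, which bears one methyl group and is double-bonded to C5, and C5 bears two methyl groups. Now the right side. N1 and C5 are joined: C5-N1 forms. C8-C5 drops to a single bond, C4-N1 drops to a single bond, and C4-C8 rises to a double bond. The amino groups stay on C4 and N1, and the methyl groups stay on C8 and C5. The product, as drawn, holds a four-membered ring made of N1, C4, C8 and C5. At the saddle point the reacting atoms form a ring of four atoms.

We locate that saddle point, and the minima on both sides of it, at B3LYP-D3(BJ)/def2-SVP in the gas phase. Every other level on our board is a single point on those geometries. We have three questions to write up. How high is the barrier of this step? What is the reaction energy? And how far do the numbers differ from level to level?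

One convention for everything that comes next: the level is B3LYP-D3(BJ)/def2-SVP in the gas phase and the energies are given in electronic energy, unless something else is named; a barrier is counted from the minimum at the reactant end of the path. We start where the geometries come from. The calculation gives a barrier in electronic energy above the minimum at the reactant end of the path at B3LYP-D3(BJ)/def2-SVP in the gas phase that comes to 37.2 kcal/mol. For the step from reactant to product it has a reaction energy in electronic energy between the minima at the two ends of the path at B3LYP-D3(BJ)/def2-SVP in the gas phase that comes to 19.3 kcal/mol. What does the added term in the name of that level do to the barrier? At B3LYP-D3(BJ)/def2-SVP, in electronic energy, the D3(BJ) dispersion term moves the barrier, counted from the minimum at the reactant end of the path, by 0.3 kcal/mol, which counts as about the same.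

Now we move to the next line of the board. There we write a barrier in electronic energy above the minimum at the reactant end of the path at B3LYP/def2-SVP//B3LYP-D3(BJ)/def2-SVP in the gas phase that comes to 37.5 kcal/mol. Beside it stands a reaction energy in electronic energy between the minima at the two ends of the path at B3LYP/def2-SVP//B3LYP-D3(BJ)/def2-SVP in the gas phase that comes to 19.4 kcal/mol.

The line below takes a new name. Here the calculation arrives at a barrier in electronic energy above the minimum at the reactant end of the path at M06-2X/def2-TZVP//B3LYP-D3(BJ)/def2-SVP in the gas phase that comes to 41.4 kcal/mol. Its companion is a reaction energy in electronic energy between the minima at the two ends of the path at M06-2X/def2-TZVP//B3LYP-D3(BJ)/def2-SVP in the gas phase that comes to 19.0 kcal/mol. How large is the shift against the level of the geometries? In electronic energy in the gas phase, the change from B3LYP-D3(BJ)/def2-SVP to M06-2X/def2-TZVP//B3LYP-D3(BJ)/def2-SVP raises the barrier, counted from the minimum at the reactant end of the path, by 4.2 kcal/mol.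

One line of our list remains. From it we obtain a barrier in electronic energy above the minimum at the reactant end of the path at ωB97M-V/def2-TZVP//B3LYP-D3(BJ)/def2-SVP in the gas phase that comes to 40.1 kcal/mol. Alongside we write a reaction energy in electronic energy between the minima at the two ends of the path at ωB97M-V/def2-TZVP//B3LYP-D3(BJ)/def2-SVP in the gas phase that comes to 18.0 kcal/mol. And the shift against the level of the geometries? In electronic energy in the gas phase, the change from B3LYP-D3(BJ)/def2-SVP to ωB97M-V/def2-TZVP//B3LYP-D3(BJ)/def2-SVP raises the barrier, counted from the minimum at the reactant end of the path, by 2.9 kcal/mol.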